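The forecaster thought that the step `c1cc(ccc1OC)C(/[CH:3]=[CH:2]/c1[nH]ccc1)=O.o1[cH:6][cH:9][cH:1][cH:5]1>>O(c1ccc(C([C@H:3]2[C@@H:5]3O[C@@H:6]([CH:9]=[CH:1]3)[C@@H:2]2c2ccc[nH]2)=O)cc1)C` would cost the furan the stabilisation of its ring. It reasoned that the double bond of the substrate would be only moderately activated. The forecaster expected the aryl ketone to withdraw electron density and the para-methoxy group to weaken this by donating into the carbonyl. The pyrrolyl ring on C2 was expected to donate through the double bond, and its extended conjugation should be lost on reaction. These factors should raise the barrier above that of a simple enone with furan. Attractive contact between the two partners should offset some of the cost. The forecaster expected electron density to flow from the furan into the lowest empty orbital of the substrate. It reasoned that the largest coefficient of that orbital would lie on C2. Attack at C2 should let negative charge build on C3 and into the carbonyl, so C2-C6 should be the more advanced bond. The forecaster expected oxocarbenium character with stabilisation from the ring oxygen, but mistakenly placed it at C6, whereas bonding at C6 would put it at C5. The pyrrolyl group should moderate this preference without reversing it. The forecaster pictured a transition state with C3-C5 clearly the less advanced of the two bonds.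

In kind, the step is a Diels-Alder reaction. In the product, C2-C6 and C3-C5 are new bonds, and the oxygen bridges C5 and C6. C3-C2 falls to a single bond, and C9-C1 rises to a double bond. The structures and energies were taken from OrbMol v2, a neural network potential. The potential imitates ωB97M-V/def2-TZVPD. A small network trained on similar steps at the potential's target DFT level corrected both geometries and energies. The scale is gas-phase electronic energy, from the separated molecules. Between the two sides of the step lies a -10.9 kcal/mol reaction energy between the separated, relaxed molecules of both sides. For the climb, the computation shows a barrier that comes to 19.8 kcal/mol. The blind forecast of 21.0 kcal/mol for the barrier turned out 1.2 kcal/mol too high. The barrier belongs to one initial conformer.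

GFN2-xTB yielded the Wiberg bond orders and the charges. Within the old framework, the saddle point has C3-C2 with a bond order of 1.36 at the saddle and C6-C9 with a bond order of 1.29. The furan ring also contains C9-C1 with a bond order of 1.55 and C1-C5 with a bond order of 1.33. The new bonds appear as C2-C6 with a bond order of 0.43 and C3-C5 with a bond order of 0.30. The optimised product has C2-C6 of length 1.56 Å at the product end of the path and C3-C5 measuring 1.57 Å at the product end of the path. The geometry of the saddle point comes next, with C2-C6 of length 2.01 Å at the saddle point. The forecast of 2.08 Å for C2-C6 turned out 0.07 Å too long. The same structure contains C3-C5 measuring 2.22 Å at the saddle. The guess of 2.52 Å for C3-C5 lay 0.30 Å too long. The carbonyl group on the alkene lies under the diene (endo), and the other approach is not told here.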